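In `O=[C:7]=[CH:6]Br.c1csc([CH:4]=[O:2])c1>>O=[C:7]1[C@@H:6](Br)[C@@H:4](c2cccs2)[O:2]1`, C6-C4 forms and C7-O2 forms, while C6-C7 drops to a single bond and C4-O2 drops to a single bond. Nothing is severed: each of the four atoms keeps every neighbour it started with and gains one new one.

Start with the ketene, `O=[C:7]=[CH:6]Br`. C7 is the middle carbon of its cumulated chain, with one double bond to the unlabelled oxygen and another to C6, and C6 bears bromine and one hydrogen. The second molecule is `[O:2]=[CH:4]c1cccs1`, the aldehyde of thiophene. Here C4 is the aldehyde carbon, double-bonded to O2, and it carries one hydrogen and the thiophene ring, joined at the ring carbon next to sulfur.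

Now trace the new connections around the atoms: C6 to C4, C4 to O2, O2 to C7, and C7 on to C6, which closes a path. The product `O=[C:7]1[O:2][C@H:4](c2cccs2)[C@@H:6]1Br` is a beta-lactone, and its four-membered ring holds three carbons and one oxygen. In that ring C7 is the lactone carbonyl carbon, still double-bonded to the unlabelled oxygen, and O2 is the ring oxygen. C6 now has bromine and hydrogen beside its two ring neighbours, C7 and C4. C4 has the thiophene ring and hydrogen beside its two ring neighbours, C6 and O2. Both C6 and C4 are stereocentres, and the product is drawn as one stereoisomer. The five-membered thiophene ring stands on the list of changing bonds nowhere.

How high does the saddle point of this step stand?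

No structure was relaxed in a solvent: each number there rests on single points at the gas-phase geometries and is set against the gas phase; energies are electronic, at B3LYP-D3(BJ)/def2-SVP, the barrier counted from the complex of the two partners; 0.5 kcal/mol or less counts as about the same.

The calculation gives this step a barrier of 19.7 kcal/mol in the gas phase.

With the conductor-like model, acetonitrile lowers the barrier by 3.6 kcal/mol; toluene lowers it by 1.8 kcal/mol.

Bromine stays on C6 throughout the step.

With SMD, acetonitrile lowers the barrier by 4.2 kcal/mol; toluene lowers it by 2.0 kcal/mol.

Between the conductor-like model and SMD the barrier differs most for acetonitrile: by 0.6 kcal/mol, SMD's being the lower.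

By charge is meant the IAO charge.

The labelled atoms are C7 and C6 of the ketene and C4 and O2 of the aldehyde group, and at them C6-C4 and C7-O2 form while C6-C7 and C4-O2 drop to a single bond.

The labelled atoms bear 0.17 e less charge, whatever its sign, at the transition state than at the reactant end of the path.

Of every 100 steps computed alike whose labelled atoms bear over 0.10 e less charge, signs aside, at the transition state, acetonitrile in the conductor-like model lowers the barrier in 31, leaves it about the same in 35 and raises it in 34: this step is one of the 31 with the lower barrier; in SMD acetonitrile lowers this step's barrier.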